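`C[C:5](C)([CH2:9]C1CC1)[N+:6](C)(C)[O-:2]`

C5 carries two methyl groups and is bonded to N6, and N6 carries two further methyl groups plus O2. N6 is drawn with a formal plus charge, O2 with a formal minus charge. Next door to C5 sits C9, a carbon with a cyclopropyl ring and the hydrogen H9 on it. The oxygen and the hydrogen belong to one molecule, and no second partner has to come in. The whole step as drawn: `C[C:5](C)([CH2:9]C1CC1)[N+:6](C)(C)[O-:2]>>C[C:5](C)=[CH:9]C1CC1.C[N:6](C)[OH:2]`. As drawn, from left to right, this step is a Cope elimination. Reading the two sides against each other: H9-O2 forms, H9-C9 breaks, C5-N6 breaks, and C9-C5 rises to a double bond.

How high should the barrier be, going by the structures alone? The forecaster reasoned that the transfer of H9 would have to bend away from a straight line inside a cyclic arrangement. It thought that C5-N6 must also lengthen on the way. It reasoned that the methyl groups on C5 should help carry the positive character developing there.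

And the energy of the whole step? The forecaster reasoned that forming H9-O2 and a carbon-carbon pi bond should outweigh breaking C5-N6 and H9-C9. It expected the loss of the reactant's charge separation to push the same way. A trisubstituted alkene should add further stabilization. The step as a whole should therefore release energy.

Time for numbers. Unless the sentence names something else, read every energy as electronic energy at ωB97M-V/def2-TZVP on geometries from B3LYP-D3(BJ)/def2-SVP in the gas phase and every barrier as measured from the reactant at its lowest located minimum. With that settled, the calculation finds a barrier that comes to 25.1 kcal/mol in electronic energy above the reactant at its lowest located minimum at ωB97M-V/def2-TZVP//B3LYP-D3(BJ)/def2-SVP in the gas phase. The blind forecast of 26.0 kcal/mol for the barrier in electronic energy above the reactant at its lowest located minimum at ωB97M-V/def2-TZVP//B3LYP-D3(BJ)/def2-SVP in the gas phase was 0.9 kcal/mol too high, which counts as a hit.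

The count can also begin elsewhere. A second starting point sits on the path itself, and from there the saddle point has a barrier that comes to 24.6 kcal/mol in electronic energy above the minimum at the reactant end of the path at ωB97M-V/def2-TZVP//B3LYP-D3(BJ)/def2-SVP in the gas phase.

Next I keep the structures and swap the method. With the saddle point and the minima on both sides kept as optimised at B3LYP-D3(BJ)/def2-SVP, the barrier in electronic energy above the reactant at its lowest located minimum in the gas phase comes to 14.0 kcal/mol at B3LYP-D3(BJ)/def2-SVP, 25.7 kcal/mol at M06-2X/6-31G(d), 16.3 kcal/mol at PBE0-D3(BJ)/def2-SVP and 25.1 kcal/mol at ωB97M-V/def2-TZVP. Worth keeping as a shift of its own: set against B3LYP-D3(BJ)/def2-SVP, M06-2X/6-31G(d)//B3LYP-D3(BJ)/def2-SVP raises the barrier, counted from the reactant at its lowest located minimum, by 11.7 kcal/mol; both barriers are in electronic energy in the gas phase. The other shift to keep: set against B3LYP-D3(BJ)/def2-SVP, PBE0-D3(BJ)/def2-SVP//B3LYP-D3(BJ)/def2-SVP raises the barrier, counted from the reactant at its lowest located minimum, by 2.3 kcal/mol; both barriers are in electronic energy in the gas phase.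

Solvent comes last, with two continuum models in each of two media. Going from the gas phase to a conductor-like polarizable continuum model of acetonitrile at B3LYP-D3(BJ)/def2-SVP, in electronic energy, raises the barrier, counted from the reactant at its lowest located minimum, by 4.7 kcal/mol, while going from the gas phase to the SMD (solvation model based on density) continuum model of acetonitrile at B3LYP-D3(BJ)/def2-SVP, in electronic energy, raises the barrier, counted from the reactant at its lowest located minimum, by 3.3 kcal/mol. In the second medium, going from the gas phase to a conductor-like polarizable continuum model of toluene at B3LYP-D3(BJ)/def2-SVP, in electronic energy, raises the barrier, counted from the reactant at its lowest located minimum, by 2.6 kcal/mol, and going from the gas phase to the SMD (solvation model based on density) continuum model of toluene at B3LYP-D3(BJ)/def2-SVP, in electronic energy, raises the barrier, counted from the reactant at its lowest located minimum, by 1.2 kcal/mol.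

Now where the step leads. The path closes with a reaction energy of -4.9 kcal/mol in electronic energy between the minima at the two ends of the path at ωB97M-V/def2-TZVP//B3LYP-D3(BJ)/def2-SVP in the gas phase. The same two ends also show a reaction energy of -9.2 kcal/mol in electronic energy between the minima at the two ends of the path at B3LYP-D3(BJ)/def2-SVP in the gas phase. The separated molecules give a reaction energy of 2.3 kcal/mol in electronic energy between the separate, relaxed molecules of the two sides at ωB97M-V/def2-TZVP//B3LYP-D3(BJ)/def2-SVP in the gas phase. The blind forecast of -8.0 kcal/mol for the reaction energy in electronic energy between the separate, relaxed molecules of the two sides at ωB97M-V/def2-TZVP//B3LYP-D3(BJ)/def2-SVP in the gas phase was 10.3 kcal/mol too low.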